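Notes on one ring closure, for later. The forecaster could see the structures, the bonds that change, the level, the medium and what was asked; the numbers of the calculation stayed hidden from it.

The reaction as drawn: `Cc1cc(OC(C)(C)C)c[n:1][c:2]1[N:7]=[N+:9]=[N-:6]>>Cc1cc(OC(C)(C)C)c[n:1]2[c:2]1[n:7][n:9][n:6]2`. The step drawn here, read from left to right, is an azide-tetrazole ring closure.

Reading the left side: the six-membered ring holds one nitrogen, N1, and its neighbour C2 carries the azide chain N7, N9, N6. A methyl group stands on the other ring neighbour of C2, and a tert-butoxy group stands on the ring carbon para to C2. On the right side N1-N6 is the new bond. The product is drawn with a five-membered ring of four nitrogens and one carbon fused onto the six-membered ring.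

From these structures the forecaster reasoned that the lone pair on N1 would attack N6. The forecaster reasoned that the bending of the azide and the disturbance of the pyridine ring would set the barrier. The forecaster thought the methyl group would push the azide toward the reactive orientation and lower the effective barrier a little. The forecaster expected the tert-butoxy group to enrich the ring and make N1 somewhat more nucleophilic, which should help the attack on N6. The forecaster concluded that both effects would put the barrier a bit below that of the bare parent system. The forecaster pictured N1-N6 at the saddle as clearly shorter than a van der Waals contact and clearly longer than the product bond. The forecaster judged that this would place the transition state about midway, so it should be central.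

Now the calculation, one item at a time. Unless the sentence names something else, read every energy as electronic energy with zero-point energy at ωB97M-V/def2-TZVP on geometries from B3LYP-D3(BJ)/def2-SVP in the gas phase and every barrier as measured from the minimum at the reactant end of the path. The saddle point of the ring closure has a single imaginary frequency of 269i cm-1. For the height of the step the calculation gives an 18.9 kcal/mol barrier at ωB97M-V/def2-TZVP//B3LYP-D3(BJ)/def2-SVP in the gas phase, in electronic energy with zero-point energy, above the minimum at the reactant end of the path. The blind forecast of 16.5 kcal/mol for the barrier in electronic energy with zero-point energy above the minimum at the reactant end of the path at ωB97M-V/def2-TZVP//B3LYP-D3(BJ)/def2-SVP in the gas phase lies 2.4 kcal/mol under the calculated value. The step as a whole comes with a -5.6 kcal/mol reaction energy at ωB97M-V/def2-TZVP//B3LYP-D3(BJ)/def2-SVP in the gas phase, in electronic energy with zero-point energy, between the minima at the two ends of the path.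

Next, the new bond. In the optimised structures the calculation has an N1-N6 distance of 1.35 Å at the product end of the path and an N1-N6 distance of 1.99 Å at the transition state. The forecast of 2.05 Å for N1-N6 is 0.06 Å longer than the calculated value and counts as a hit.

Charges and bond orders come now. Bond orders are Wiberg bond orders in the IAO basis and charges are IAO charges, at B3LYP-D3(BJ)/def2-SVP. One end of the forming bond is N1 with a charge of -0.30 e at the reactant end of the path and N1 with a charge of -0.17 e at the transition state. The other end is N6 with a charge of -0.15 e at the reactant end of the path and N6 with a charge of -0.09 e at the transition state. Along the path the bonds change in one stage. How far have the bonds come at the saddle? The transition state carries an N1-N6 bond order of 0.45 at the transition state, a C2-N7 bond order of 1.15 and an N9-N6 bond order of 2.07. N1-N6 has covered 36% of the way to its product bond order. The blind forecast that the transition state would be central does not hold: the transition state is early.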